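Let us begin with what stands on the board: `C1COC([C:7]#[N+:9][S-:2])O1.N#CC[N:8]=[CH2:1]>>N#CC[N:8]1[S:2][N:9]=[C:7](C2OCCO2)[CH2:1]1`. C7 carries a ring carbon that sits between two oxygen atoms, and C7 is triple-bonded to N9. N9 bears a formal plus charge and S2, at the end of that chain, a formal minus charge. On the other molecule, C1 is a bare methylene end, double-bonded to N8. N8 carries a methylene group that ends in a cyano group. To keep our names straight, partner A is `[S-:2][N+:9]#[C:7]C1OCCO1`, which bears S2, C7 and N9, and partner B is `[CH2:1]=[N:8]CC#N`, which bears C1 and N8.

The step drawn here, read from left to right, is a 1,3-dipolar cycloaddition of a nitrile sulfide to an imine. This way round is one of two ways in which these two partners could add; calculation alone does not settle which way such partners take in an experiment.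

We can read the bookkeeping off the drawing. Two bonds form, C7-C1 and S2-N8. C1-N8 drops to a single bond, and C7-N9, drawn as a triple bond, ends up drawn as a double bond. That leaves us with several open questions. How long are the new bonds at the saddle point? How far has each one come? Does charge pass between the partners, and in which direction? What does it cost to bend each partner into shape?

We start with the geometry. The optimised saddle point has lengths of 2.05 Å for C7-C1 and 2.65 Å for S2-N8 at the transition state, and it has a single imaginary frequency of 399i cm-1. For comparison, we write beside them a C7-C1 distance of 1.53 Å at the product end of the path and an S2-N8 distance of 1.76 Å.

Lengths alone leave the second question open, so we need a measure of bonding. By bond order is meant the Wiberg bond order in the IAO basis, by charge the IAO charge, at B3LYP-D3(BJ)/def2-SVP. At the saddle point we find C7-C1 with a bond order of 0.39 at the transition state and S2-N8 with a bond order of 0.27. The two multiple bonds of the drawing stand at C7-N9 with a bond order of 2.11 and C1-N8 with a bond order of 1.59. C7-C1 has made 40% of its change in bond order, and S2-N8 has made 29% of its change in bond order. Where on the path does that put us? This is an early transition state. Is there any intermediate stop along the way? Along the path the bonds change in one stage.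

Now the electrons. Partner A has given up 0.11 e of charge at the transition state, and partner B has taken up 0.11 e of charge at the transition state. On partner A, our eyes go to S2, with -0.11 e on S2 at the reactant end of the path and 0.11 e on S2 at the transition state. On partner B, we look at N8, with -0.23 e on N8 at the reactant end of the path and -0.29 e on N8 at the transition state.

How high is the climb? What follows is electronic energy at ωB97M-V/def2-TZVP on geometries from B3LYP-D3(BJ)/def2-SVP in the gas phase, with each barrier counted from the complex of the two partners, wherever nothing else is named. The calculation gives a barrier of 18.0 kcal/mol above the complex of the two partners, in electronic energy at ωB97M-V/def2-TZVP//B3LYP-D3(BJ)/def2-SVP in the gas phase.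

Next we take up the cost of bending. The electronic distortion energy of partner B at B3LYP-D3(BJ)/def2-SVP in the gas phase, 8.3 kcal/mol, is smaller than that of partner A, 17.8 kcal/mol. Set against that cost is an electronic interaction energy of -24.6 kcal/mol between the two distorted partners at the transition state at B3LYP-D3(BJ)/def2-SVP in the gas phase.

Where does the step end? The path closes with a -34.2 kcal/mol reaction energy between the minima at the two ends of the path, in electronic energy at ωB97M-V/def2-TZVP//B3LYP-D3(BJ)/def2-SVP in the gas phase.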